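Bonds to make and break in `C[Si](C)(C)O[C:8](=[CH2:1])[N-:3][N+:4]#[C:7]C>>C[Si](C)(C)O[C:8]1=[N:3][N:4]=[C:7](C)[CH2:1]1`: C7-C1 forms between the two ends of the chain, C8-C1 drops to a single bond, N3-C8 rises to a double bond, C7-N4 drops to a double bond, and as drawn nothing breaks outright. The reactant is an open chain of five heavy atoms, read in the order C1, C8, N3, N4, C7. It is neutral overall, with a formal negative charge on N3 and a formal positive charge on N4. C1 is a methylene end with two hydrogens and no other substituent. Its neighbour C8 carries the trimethylsilyloxy group, attached through oxygen. At the far end, C7 carries a methyl group and is bonded to N4. Note for later: the oxygen substituent stands right next to C1, and the methyl group stands directly on C7. The product is a neutral five-membered ring with two nitrogens in it. N3 and N4 no longer bear formal charges, and C1 is now the ring methylene between C7 and C8.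

We have computed 36 reactions of this reaction's class ourselves and counted them into a card (a summary in numbers, counted over reactions of one class); as drawn, each of them is a 1,5-electrocyclisation of an N-vinyl nitrile imine; they all start from an N-vinyl nitrile imine with methyl on the nitrile carbon and a group on the vinyl carbon that bears nitrogen. At ωB97M-V/def2-TZVP//B3LYP-D3(BJ)/def2-SVP in the gas phase, all energies are electronic; a barrier counts from the minimum at the reactant end of the path. From 12.4 kcal/mol to 15.4 kcal/mol run the middle eight tenths of the card's barriers; the median of all is 14.4 kcal/mol. The card's test on itself: each member is left out in turn and given the median of the others; the mean absolute error is 0.9 kcal/mol, and 86% of the estimates lie within two kcal/mol. The other members' median gives this reaction 14.4 kcal/mol. For this reaction the calculation gives a barrier of 12.9 kcal/mol. This barrier lies inside the span in which eight of ten of the card's barriers lie. The estimate stands 1.5 kcal/mol too high, which is larger than the 0.9 kcal/mol that the card errs by on the mean. At the saddle point, C7-C1 measures 2.40 Å to 2.48 Å in eight of ten of the card's reactions, 2.41 Å by the card's estimate and 2.47 Å in the calculation.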